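On the left of `CCC(=O)[C:9]1=[C:5](Cl)[CH2:3][S:2](=O)(=O)[CH2:1]1>>CCC(=O)[C:9]([C:5](Cl)=[CH2:3])=[CH2:1].O=[S:2]=O`, S2 bears two oxygen atoms as a sulfonyl group, and its two neighbours, C1 and C3, are methylene carbons. C3 is bonded to C5, which bears the chlorine atom. C1 is bonded to C9, which bears the propanoyl group, an ethyl ketone joined through its carbonyl carbon. C5 and C9 share the one carbon-carbon double bond of the reactant. The reactant `CCC(=O)[C:9]1=[C:5](Cl)[CH2:3][S:2](=O)(=O)[CH2:1]1` therefore contains a five-membered ring of four carbons and one sulfur. The two bonds to sulfur differ as drawn: C3-S2 lies next to the chlorine-bearing carbon, and C1-S2 lies next to the carbon with the propanoyl group.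

On the right stand the diene `[CH2:3]=[C:5](Cl)[C:9](=[CH2:1])C(=O)CC` and `O=[S:2]=O`. One molecule goes in and two come out, and every species is drawn without formal charges. The sulfur has gone with both of its oxygen atoms. The four carbons now form an open chain, C3, C5, C9, C1, with the chlorine still on C5 and the propanoyl group still on C9. Two bonds break in this step: C3-S2 and C1-S2. The carbon frame makes up for them: C3-C5 rises to a double bond, C9-C1 rises to a double bond, and C5-C9 drops to a single bond. The single double bond of the ring is thus replaced by two double bonds at the ends of the chain, and C1 and C3 become its methylene ends. The carbon-chlorine bond and the carbonyl group are the same on both sides as drawn. How high is the saddle point between these structures?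

No structure was relaxed in a solvent: each number there rests on single points at the gas-phase geometries and is set against the gas phase; energies are electronic, at B3LYP-D3(BJ)/def2-SVP, the barrier counted from the minimum at the reactant end of the path; 0.5 kcal/mol or less counts as about the same. For the loss of `O=[S:2]=O` from `CCC(=O)[C:9]1=[C:5](Cl)[CH2:3][S:2](=O)(=O)[CH2:1]1`, the calculation gives a barrier of 20.1 kcal/mol in the gas phase. In acetonitrile the conductor-like model raises the barrier by 1.7 kcal/mol and SMD raises it by 1.8 kcal/mol. In toluene the conductor-like model raises the barrier by 1.0 kcal/mol and SMD raises it by 1.0 kcal/mol. Of the two solvents in the conductor-like model, acetonitrile gives the higher barrier, by 0.7 kcal/mol. By charge is meant the IAO charge. The labelled atoms are S2 and the four ring carbons C1, C3, C5 and C9 of the reactant as drawn: C3-S2 and C1-S2 break, C3-C5 and C9-C1 each rises to a double bond, and C5-C9 drops to a single bond. At the transition state the labelled atoms bear 0.70 e less charge, signs aside, than at the reactant end of the path. Of every 100 steps computed alike whose labelled atoms bear over 0.10 e less charge, signs aside, at the transition state, acetonitrile in the conductor-like model lowers the barrier in 31, leaves it about the same in 37 and raises it in 32: this step is one of the 32 with the higher barrier; in SMD acetonitrile raises this step's barrier. B3LYP-D3(BJ)/def2-SVP puts this step's gas-phase barrier too low: on the same geometries ωB97M-V/def2-TZVP gives 33.7 kcal/mol.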